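In `C[CH:1](C#N)[CH:5](O)[C-:4]=[NH2+:6]>>C[CH:1](C#N)/[C:4]([NH2:6])=[CH:5]/O`, the bond to be made is C1-C4 and the bond to be broken is C1-C5. A carbon-carbon bond forms, a carbon-carbon bond breaks, a carbon-carbon single bond becomes a double bond and a carbon-nitrogen double bond becomes a single bond: this step and the other members of its class, steps that start from one molecule, taken from a public data set and computed anew, share this pattern of bonds. Membership goes by the changing bonds and by which of them share an atom, not by what else the molecule bears; the largest member has 10 non-hydrogen atoms. The reactant `C[CH:1](C#N)[CH:5](O)[C-:4]=[NH2+:6]` is an open chain, neutral overall, with a formal charge on each of two neighbouring atoms. C1 bears a methyl group, a cyano group and one hydrogen, and its fourth bond runs to C5. C5 bears a hydroxyl group and one hydrogen, and it links C1 to C4. C4 carries the formal negative charge and bears no hydrogen; its only partners are C5 and N6, to which it is double-bonded. N6 carries the formal positive charge and bears two hydrogens. C1 changes its carbon partner in this step, passing with its three substituents from C5 to C4. C4-C5 rises to a double bond, and C4-N6 drops to a single bond. In the product `C[CH:1](C#N)/[C:4]([NH2:6])=[CH:5]/O`, free of formal charges, C4 bears C1 and an amino group, while C5 bears the hydroxyl group and one hydrogen at the other end of the new double bond. At the saddle point, C1, C4 and C5 form a three-membered ring, and N6 lies outside it. Gas phase, electronic energies, barriers from the minimum at the reactant end of the path; the geometries come from B3LYP-D3(BJ)/def2-SVP. The barrier of this step: 35.6 kcal/mol at B3LYP/def2-SVP; 34.9 kcal/mol at B3LYP-D3(BJ)/def2-SVP; the move, -0.7 kcal/mol. The 137 steps of its class computed alike show +0.2 kcal/mol in the median for that change, eight of ten between -0.4 kcal/mol and +0.6 kcal/mol: this step lies under the lower end of that span. A small median move, +0.2 kcal/mol: the allowance is what to mind; what carries over to a next step computed alike is the barrier at B3LYP/def2-SVP plus the class's median, with an allowance of 0.6 kcal/mol, as an estimate of the barrier at B3LYP-D3(BJ)/def2-SVP: it held in eight of ten or more of these steps. This step's own barriers, 35.6 kcal/mol at B3LYP/def2-SVP and 34.9 kcal/mol at B3LYP-D3(BJ)/def2-SVP, differ by 0.7 kcal/mol; with the median added the sum reads 35.8 kcal/mol and misses by 0.9 kcal/mol: outside the allowance; for this one step adding the median widens the miss. This step belongs to the 137 steps counted.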